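`c1cc(/[CH:6]=[CH:9]/[CH2:3][N:1]=[N+:7]=[N-:5])ccn1`

N5-C6 forms and N1-C3 breaks in this reaction: `c1cc(/[CH:6]=[CH:9]/[CH2:3][N:1]=[N+:7]=[N-:5])ccn1>>c1cc([C@@H:6]([N:5]=[N+:7]=[N-:1])[CH:9]=[CH2:3])ccn1`. The step drawn here, read from left to right, is a [3,3]-sigmatropic shift of an allylic azide (Winstein rearrangement). The reactant is an azide on an allyl chain that carries a pyridine ring at its other end. Along the chain, C3 is a methylene group bonded to N1 of the azide and to C9. C9 carries one hydrogen and is double-bonded to C6, and that double bond is drawn trans. C6 carries one hydrogen and the pyridine ring, joined at the ring carbon opposite the ring nitrogen. The azide runs N1, N7, N5, with a formal plus charge on the central N7 and a formal minus charge on the end atom N5. The product is an isomer of the reactant, with the azide on C6. N5-C6 is the new bond, and N1-C3 is lost. C6 holds four different groups: hydrogen, the pyridine ring, the azide through N5 and a vinyl group, and it is drawn as a stereocentre of one configuration. C3-C9 rises to a double bond, with C3 as a terminal methylene group, and C9-C6 drops to a single bond. In the product's azide, N5 is the atom on carbon, and the formal minus charge stands on the end atom N1. The energies are electronic, in the gas phase; the geometries come from B3LYP-D3(BJ)/def2-SVP and stay the same at both levels; a reaction energy is the difference between the reactant and the product, each at its lowest located minimum. For this step the calculation gives a reaction energy of 3.0 kcal/mol at M06-2X/def2-TZVP and of 2.3 kcal/mol at ωB97M-V/def2-TZVP, a shift of -0.7 kcal/mol. Among the 108 steps counted for this class, the median shift is -0.7 kcal/mol and eight of ten fall between -1.0 kcal/mol and -0.1 kcal/mol; among those counted, this step lies inside that span. Given a further step of the class, take 0.7 kcal/mol off its reaction energy at M06-2X/def2-TZVP to estimate the one at ωB97M-V/def2-TZVP, usually to within 0.6 kcal/mol, that span's farthest reach from its median; the margin tells how well the one level can stand in for the other in this class, not how accurate either is. On this step 3.0 kcal/mol less 0.7 kcal/mol gives 2.3 kcal/mol, which is the value computed at ωB97M-V/def2-TZVP to the tenth.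

How often such an estimate holds was counted on some computed cases of the class; for further cases it may hold less often.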